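Notes to self, drawing first: `Clc1cccc(/[CH:1]=[CH:9]\[CH2:7][O:3][C:5]#[N:8])c1>>Clc1cccc([C@H:1]([N:8]=[C:5]=[O:3])[CH:9]=[CH2:7])c1`. On the left, C1 carries one hydrogen and a chlorophenyl ring, with the chlorine meta to the point of attachment. C1 is double-bonded to C9, which carries one hydrogen and links to the methylene carbon C7. The aryl ring and C7 stand cis across that double bond. C7 bears O3, and O3 bears the cyano group, with C5 triple-bonded to N8. The molecule is an allylic cyanate with the aryl group on the alkene carbon remote from oxygen.

At the transition state, N8, C5, O3, C7, C9 and C1 form a ring of six atoms. N8-C1 forms and O3-C7 breaks. Along the allyl part, C7-C9 rises to a double bond and C9-C1 drops to a single bond. Along the cyanate part, C5-O3 rises to a double bond and N8-C5 drops to a double bond. The product is an isocyanate: C1 is now a stereocentre bearing N8, and C7 is the methylene end of a vinyl group on C1.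

A card (the numbers of one class's reactions, counted together) of this reaction's class rests on 47 reactions that we have computed ourselves; each is, as drawn, a [3,3]-sigmatropic rearrangement of an allylic cyanate or thiocyanate to an isocyanate or isothiocyanate; all of them start from an allyl cyanate. From one of the card's reactions to the next the (Z) group on the end carbon of the allyl part of the cyanate changes; nothing else that is drawn differs among them. The level is ωB97M-V/def2-TZVP//B3LYP-D3(BJ)/def2-SVP in the gas phase, the energies are electronic, and a barrier counts from the minimum at the reactant end of the path. On the card the middle eight tenths of the barriers run from 13.8 kcal/mol to 21.0 kcal/mol, around a median of 18.9 kcal/mol. The card's test on itself: each member is left out in turn and given the median of the others; the mean absolute error is 1.7 kcal/mol, and 70% of the estimates lie within two kcal/mol. The estimate for this reaction is 18.9 kcal/mol: the median of the members beside it. The barrier that the calculation finds for this reaction is 19.5 kcal/mol. Of the card's barriers eight in ten fill a range, and this one lies inside it. By 0.6 kcal/mol the estimate is too low: a miss smaller than the card's mean error, 1.7 kcal/mol. At the saddle point, eight of ten of the card's reactions show N8-C1 at 2.42 Å to 2.66 Å; estimate 2.52 Å, calculation 2.54 Å; eight of ten of the card's reactions show O3-C7 at 2.02 Å to 2.08 Å; estimate 2.04 Å, calculation 2.05 Å.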